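Bonds to make and break, read off `COC(=O)[C:4](/[CH:2]=[N:1]/c1cccc(OC)c1)=[N+:9]=[N-:3]>>COC(=O)[c:4]1[cH:2][n:1](-c2cccc(OC)c2)[n:3][n:9]1`: N1-N3 is the one new bond, and none breaks outright as drawn. As drawn, from left to right, this step is a ring closure of an alpha-diazoimine to a 1,2,3-triazole.

Notes on the reactant, atom by atom. C4 is the diazo carbon, and it has three neighbours: the carbonyl carbon of the methyl ester group, N9 and C2. N9 is the central diazo nitrogen and carries the formal plus charge. N3 is the terminal diazo nitrogen and carries the formal minus charge. C2 bears one hydrogen and is double-bonded to the imine nitrogen N1. N1 carries the aryl group, a phenyl ring with a methoxy group meta to the point of attachment. No bond inside the ester group or the aryl group is on my list of changes, and both groups stay on the atoms that hold them.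

Now count along the chain: N3, N9, C4, C2, N1. That is five atoms with N3 and N1 at the two ends, so N1-N3 closes a five-membered ring. One molecule goes in, one comes out, and the atoms are the same on both sides. In a Kekulé drawing of the product, C2-C4 rises to a double bond, and N1-C2 and C4-N9 each drop to a single bond. N9-N3 is drawn double on both sides, so the drawn structures show no change there. What is new in `COC(=O)[c:4]1[cH:2][n:1](-c2cccc(OC)c2)[n:3][n:9]1` is the triazole ring, drawn with no formal charges, with the aryl-bearing N1 now bonded to N3.

Electronic energies in the gas phase, barriers from the reactant at its lowest located minimum; both levels on geometries from B3LYP-D3(BJ)/def2-SVP. Between B3LYP-D3(BJ)/def2-SVP and B3LYP-D3(BJ)/def2-TZVP this step's barrier moves by +1.1 kcal/mol: from 6.9 kcal/mol to 8.0 kcal/mol. Over 65 steps of the class, computed alike, that change has a median of +1.0 kcal/mol; its middle eight tenths run from +0.4 kcal/mol to +1.3 kcal/mol: this step lies inside that span. A next step of this class computed alike: its barrier at B3LYP-D3(BJ)/def2-SVP plus the class's median, give or take 0.6 kcal/mol, is what to expect at B3LYP-D3(BJ)/def2-TZVP: it held in eight of ten or more of these steps. For this step the sum is 7.9 kcal/mol and the barrier at B3LYP-D3(BJ)/def2-TZVP 8.0 kcal/mol: 0.1 kcal/mol apart, within the allowance; taken as it is, the barrier at B3LYP-D3(BJ)/def2-SVP misses that at B3LYP-D3(BJ)/def2-TZVP by 1.1 kcal/mol; this step is one of the 65 steps counted.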